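`C[N+:7](C)([O-:4])[C:6]1([CH2:1]C#N)CCC1`

The case turns on three bonds: H1-O4 has to form, while H1-C1 and C6-N7 have to break, in the reaction `C[N+:7](C)([O-:4])[C:6]1([CH2:1]C#N)CCC1>>C[N:7](C)[OH:4].N#C[CH:1]=[C:6]1CCC1`. As drawn, from left to right, this step is a Cope elimination. The reactant `C[N+:7](C)([O-:4])[C:6]1([CH2:1]C#N)CCC1` carries a four-membered carbon ring. C6 belongs to that ring and has four neighbours, two ring carbons, N7 and C1, so it holds no hydrogen. N7 bears two methyl groups and O4, with a positive formal charge on N7 and a negative one on O4. C1 is a methylene carbon that carries the cyano group and H1, one of its two hydrogens. As drawn, H1 moves from C1 to O4, and the chain of bonds linking these two atoms runs through C6 and N7. Two molecules stand on the right: `C[N:7](C)[OH:4]`, in which O4 holds the former H1 and N7 keeps its two methyl groups, and `N#C[CH:1]=[C:6]1CCC1`, in which C1 and C6 are joined by a double bond. C1-C6 rises to a double bond. The ring bonds are drawn alike on both sides, and neither molecule on the right carries a formal charge.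

Two conventions apply to all that follows. The level is B3LYP-D3(BJ)/def2-SVP in the gas phase, the energies are given in electronic energy and a barrier is counted from the minimum at the reactant end of the path, unless something else is named. By bond order is meant the Wiberg bond order in the IAO basis. The drawn structures settle the connectivity at both ends of the step and say nothing about the course between them.

Where on the path does the transition state lie? The transition state is reached at 22% of the stretch of the path in which the bonds change. The atom to watch at that point is H1, bonded in the drawings to C1 on one side and to O4 on the other, and with it the bond C6-N7. 22% of the way along the stretch of the path in which the bonds change, the electronic energy at B3LYP-D3(BJ)/def2-SVP in the gas phase lies 10.7 kcal/mol above the minimum at the reactant end of the path; H1-O4 measures 1.16 Å (bond order 0.50), H1-C1 measures 1.49 Å (0.36), C6-N7 measures 1.71 Å (0.69). The climb to that saddle point comes out as a 10.7 kcal/mol barrier above the minimum at the reactant end of the path, in electronic energy at B3LYP-D3(BJ)/def2-SVP in the gas phase. Right beside it stands a 15.0 kcal/mol barrier above the minimum at the reactant end of the path, in electronic energy at ωB97M-V/def2-TZVP//B3LYP-D3(BJ)/def2-SVP in the gas phase.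

How far have the three bonds come at the transition state? At the transition state the three forming and breaking bonds stand, on average, at 46% of their change in bond order; under 40% counts as early and over 60% as late, so it is central; the per cent of the stretch measures something else, the place on the way. At the transition state, C6-N7 is less advanced than H1-O4, and H1-C1 and H1-O4 are about equally far along at the transition state.

Do the bonds change together or one after the other? Along the path H1-O4 changes before C6-N7. Along the path C6-N7 lags behind H1-C1. Along the path H1-C1 and H1-O4 change together. At H1, H1-O4 reaches half of its change at 20% of the stretch of the path in which the bonds change, and H1-C1 reaches half of its change at 20% of that stretch. For the remaining bond, C6-N7 reaches half of its change at 42% of that stretch. The path has a single stage.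

The bond to look at next is C6-N7, with H1 and its two neighbours C1 and O4 beside it. 77% of the way along the stretch of the path in which the bonds change, the electronic energy at B3LYP-D3(BJ)/def2-SVP in the gas phase lies 2.5 kcal/mol above the minimum at the reactant end of the path; H1-O4 measures 0.99 Å (bond order 0.80), H1-C1 measures 2.00 Å (0.06), C6-N7 measures 2.30 Å (0.17). The point at 77% of that stretch is not the path's end: its energy stands 8.6 kcal/mol above the minimum at the product end of the path. The calculation gives a reaction energy that comes to -6.1 kcal/mol between the minima at the two ends of the path, in electronic energy at B3LYP-D3(BJ)/def2-SVP in the gas phase.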